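Read from the drawing, the reacting atoms carry a para-methoxyphenyl group on one ring carbon, a methyl group and a hydrogen on a second, and a single hydrogen on a third: `COc1ccc([C:3]2=[CH:4][O:2][C@@H:6]2C)cc1>>COc1ccc(/[C:3]([CH:4]=[O:2])=[CH:6]\C)cc1`. The step drawn here, read from left to right, is a four-electron ring opening of a 2H-oxete.

The reactant `COc1ccc([C:3]2=[CH:4][O:2][C@@H:6]2C)cc1` has a four-membered ring of three carbons and one oxygen, with a carbon-carbon double bond inside it. C3 and C4 are the two ends of that double bond. C3 bears the aryl group, whose methoxy group stands para to the link, and it is bonded to C6 in the ring. C4 bears one hydrogen and is bonded to O2. O2 is the ring oxygen, bonded to C4 and to C6 and carrying nothing else. C6 is a saturated carbon with a hydrogen and a methyl group, and it is the one stereocentre of the oxete. The aryl group and the methyl group therefore stand on neighbouring ring atoms, C3 and C6.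

Between the two sides of the drawing, O2-C6 breaks, and no bond joins atoms that were apart. O2-C4 rises to a double bond, C3-C6 rises to a double bond, and C4-C3 drops to a single bond. The ring is open in the product `C/[CH:6]=[C:3](/[CH:4]=[O:2])c1ccc(OC)cc1`, an unsaturated aldehyde. C4 is now the aldehyde carbon, with O2 as its carbonyl oxygen, while C3 bears the aryl group and the aldehyde group and is double-bonded to C6, which carries its hydrogen and its methyl group.

On geometries from B3LYP-D3(BJ)/def2-SVP throughout: electronic energies in the gas phase, with barriers from the reactant at its lowest located minimum. 29.2 kcal/mol at M06-2X/def2-TZVP, 26.6 kcal/mol at ωB97M-V/def2-TZVP: this step's barrier moves by -2.6 kcal/mol between the two. Among the 206 steps of its class computed alike the median move is -2.7 kcal/mol; between -3.1 kcal/mol and -2.3 kcal/mol lie eight of ten: this step lies inside that span. For a next step of this class computed alike: add the class's median to the barrier at M06-2X/def2-TZVP and allow for 0.4 kcal/mol: so near the sum came to the barrier at ωB97M-V/def2-TZVP in eight of ten or more of these steps. For this step too the sum came within the allowance: 26.5 kcal/mol, 0.1 kcal/mol from its barrier at ωB97M-V/def2-TZVP.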